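On seeing `CC(C)/[CH:6]=[S+:5]/[O-:1].CN(C)C(=O)[CH:4]=[CH2:9]>>CC(C)[C@H:6]1[S:5][O:1][C@H:4](C(=O)N(C)C)[CH2:9]1`, the forecaster thought of a ring closing across the two molecules. As drawn, from left to right, this step is a 1,3-dipolar cycloaddition of a sulfine (a thiocarbonyl oxide) to an alkene. Partner A is `CC(C)/[CH:6]=[S+:5]/[O-:1]`, which bears O1, S5 and C6, and partner B is `[CH2:9]=[CH:4]C(=O)N(C)C`, which bears C4 and C9.

Start with what the drawing gives. C6 carries the isopropyl group and is double-bonded to S5, and S5 carries O1. C4 carries the dimethylamide group and is double-bonded to C9, the methylene end of the alkene. Two bonds form, C6-C9 and O1-C4, and the product is a ring of five atoms: C6, S5, O1, C4 and C9. C6-S5 drops to a single bond, and so does C9-C4.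

The forecaster reasoned that the amide on partner B and the soft, polarizable carbon end of partner A should make the two new bonds grow unevenly. It expected the main orbital interaction to lie in C6-C9, which should therefore be the shorter of the two at the transition state. The forecaster argued that O1-C4 should stay considerably longer because oxygen is the harder, less nucleophilic end of the dipole and the carbon it reaches is substituted.

For the height of the barrier, the forecaster judged partner A a reactive dipole and partner B an adequate but not strongly activated alkene. It reasoned that a dimethylamide should withdraw less than an ester or a nitrile. The forecaster reasoned its way from that pairing to a figure for the barrier. It also thought the step should release a great deal of energy because two new single bonds would form at the cost of two pi bonds. The forecaster concluded that the transition state should be early, with long forming bonds.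

Now to the calculation, beginning with the geometry. The transition state examined here is the exo one, with the amide carbonyl group s-cis to the reacting C9-C4 double bond, and its reacting atoms form a ring of five. The optimised structure has C6-C9 at 2.06 Å at the transition state; the forecast of 2.20 Å for C6-C9 came out 0.14 Å too long, which counts as a hit. On the oxygen side of the ring, the same structure has O1-C4 at 2.31 Å, and the forecast of 2.45 Å for O1-C4 came out 0.14 Å too long, which counts as a hit. For scale, the product carries C6-C9 at 1.54 Å at the product end of the path and O1-C4 at 1.42 Å.

Lengths alone leave open how much bonding has really taken place, so the next thing to read is the bond orders. By bond order is meant the Wiberg bond order in the IAO basis, by charge the IAO charge, at B3LYP-D3(BJ)/def2-SVP. The computed structure has C6-C9 with a bond order of 0.47 at the transition state and O1-C4 with a bond order of 0.27. C6-C9 has covered 47% of the way to its product bond order, and O1-C4 has covered 27% of the way to its product bond order. The two forming bonds have made 37% of their change in bond order on average. C6-C9 is further along than O1-C4 at the transition state. On where the saddle point sits along the reaction, the blind forecast that the transition state would be early holds: the transition state is early.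

The old bonds of the two partners stand at C6-S5 with a bond order of 1.26 at the transition state, C9-C4 with a bond order of 1.47 and S5-O1 with a bond order of 1.15. The path has a single stage, with a synchronicity of 0.74 at the transition state. The two reacting ends of partner A begin with C6 with a charge of -0.36 e at the reactant end of the path and O1 with a charge of -0.82 e. At the saddle point they carry C6 with a charge of -0.25 e at the transition state and O1 with a charge of -0.73 e.

That leaves the energy, the part anyone planning this addition asks about. The level is ωB97M-V/def2-TZVP//B3LYP-D3(BJ)/def2-SVP in the gas phase and the energies are given in electronic energy, unless something else is named; a barrier is counted from the separated molecules. Getting the partners into shape has a price: the calculation gives 14.3 kcal/mol of electronic energy to distort partner A into its transition-state shape at B3LYP-D3(BJ)/def2-SVP in the gas phase. The other partner's bill is 8.0 kcal/mol of electronic energy to distort partner B into its transition-state shape at B3LYP-D3(BJ)/def2-SVP in the gas phase. Against these stands an electronic interaction energy of -21.1 kcal/mol between the two distorted partners at the transition state at B3LYP-D3(BJ)/def2-SVP in the gas phase. For the whole step, the computed figure is a reaction energy of -38.2 kcal/mol in electronic energy between the separate, relaxed molecules of the two sides at ωB97M-V/def2-TZVP//B3LYP-D3(BJ)/def2-SVP in the gas phase. The climb to the saddle point comes out as a barrier of 13.4 kcal/mol in electronic energy above the separated molecules at ωB97M-V/def2-TZVP//B3LYP-D3(BJ)/def2-SVP in the gas phase. The blind forecast of 15.0 kcal/mol for the barrier in electronic energy above the separated molecules at ωB97M-V/def2-TZVP//B3LYP-D3(BJ)/def2-SVP in the gas phase came out 1.6 kcal/mol too high, which counts as a hit.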